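Reading `C[C:7]#[N+:3][C-:4](c1ccc(Br)cc1)[CH:1]=[CH2:6]>>C[C:7]1=[N:3][C:4](c2ccc(Br)cc2)=[CH:1][CH2:6]1` from left to right, one bond has to be made, C7-C6, and no bond has to be broken outright. The step drawn here, read from left to right, is a 1,5-electrocyclisation of a C-vinyl nitrile ylide.

The reactant is an open chain that runs through C7, N3, C4, C1 and C6. C7 carries a methyl group and is tied to N3 by a triple bond. N3 bears the formal positive charge. Its neighbour C4 bears the formal negative charge, and C4 carries two groups besides N3: a para-bromophenyl group and the vinyl group. In that vinyl group, C1 carries one hydrogen and is double-bonded to C6, the methylene end with its two hydrogens. The two ends of the chain are C7, at the nitrile end, and C6, at the vinyl end. These are the atoms that have to meet.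

The chain closes when C7-C6 forms. C7-N3 drops to a double bond. C1-C6 drops to a single bond. C4-C1 rises to a double bond. C4-N3 is drawn as a single bond on both sides of the arrow. The product, `C[C:7]1=[N:3][C:4](c2ccc(Br)cc2)=[CH:1][CH2:6]1`, is a five-membered ring of C7, N3, C4, C1 and C6 with no formal charges on it. C6 is now a ring methylene, C7 still bears the methyl group, and C4 still bears the para-bromophenyl group, with the bromine untouched.

Barriers from the reactant at its lowest located minimum, in electronic energy, in the gas phase, on geometries optimised at B3LYP-D3(BJ)/def2-SVP. Between B3LYP-D3(BJ)/def2-SVP and ωB97M-V/def2-TZVP this step's barrier moves by -2.5 kcal/mol: from 11.4 kcal/mol to 8.9 kcal/mol. Over 65 steps of the class, computed alike, that change has a median of -2.7 kcal/mol; its middle eight tenths run from -3.4 kcal/mol to -2.3 kcal/mol: this step lies inside that span. In eight of ten or more of these steps the class's median, added to the barrier at B3LYP-D3(BJ)/def2-SVP, gave the barrier at ωB97M-V/def2-TZVP to within 0.7 kcal/mol: on a next step of the class computed alike allow for that much. This step's own sum, 8.7 kcal/mol, misses its barrier at ωB97M-V/def2-TZVP by 0.2 kcal/mol: within the allowance; taken as it is, the barrier at B3LYP-D3(BJ)/def2-SVP misses that at ωB97M-V/def2-TZVP by 2.5 kcal/mol; this step is itself among the 65 steps counted.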